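The bonds to make and break come straight off the drawing, `CC/[N:1]=[C:5](\C)[O:4][C:7](=O)C1CCC1>>CC[N:1]([C:5](C)=[O:4])[C:7](=O)C1CCC1`: N1-C7 forms and O4-C7 breaks. C7 is the carbonyl carbon that carries the four-membered ring, and on the left it is attached to O4. N1, which carries the ethyl group, starts out double-bonded to C5 and has no bond to C7. On the right C7 sits on N1, and O4 remains on C5. C5-O4 rises to a double bond and C5-N1 drops to a single bond. C5 keeps its methyl group throughout, and the ring on C7 is carried along untouched. Nitrogen ends up with three carbon neighbours: the ethyl group, C5 and C7.

As drawn, from left to right, this step is a Mumm rearrangement.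

Anyone planning around this step has two questions. How high is the barrier to carrying C7 across from O4 to N1, and how much does that figure depend on the level of theory chosen?

The setting, unless another is named: electronic energy, B3LYP-D3(BJ)/def2-SVP, the gas phase, with a barrier measured from the reactant at its lowest located minimum. The saddle point and the minima on both sides were optimised at B3LYP-D3(BJ)/def2-SVP; every other level here is a single point on those structures.

For the optimised saddle point, the calculation gives a 17.1 kcal/mol barrier at B3LYP-D3(BJ)/def2-SVP in the gas phase, in electronic energy, above the reactant at its lowest located minimum. The first single point returns an 18.3 kcal/mol barrier at B3LYP/def2-SVP//B3LYP-D3(BJ)/def2-SVP in the gas phase, in electronic energy, above the reactant at its lowest located minimum. Three single points remain, and the next of them gives a 21.6 kcal/mol barrier at M06-2X/def2-TZVP//B3LYP-D3(BJ)/def2-SVP in the gas phase, in electronic energy, above the reactant at its lowest located minimum. Then comes a 19.0 kcal/mol barrier at ωB97M-V/def2-TZVP//B3LYP-D3(BJ)/def2-SVP in the gas phase, in electronic energy, above the reactant at its lowest located minimum. The last one returns an 18.5 kcal/mol barrier at ωB97X-D/def2-TZVP//B3LYP-D3(BJ)/def2-SVP in the gas phase, in electronic energy, above the reactant at its lowest located minimum.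

Now the product end of the path, with N1-C7 in place and O4-C7 gone. The optimised minima give a -19.6 kcal/mol reaction energy at B3LYP-D3(BJ)/def2-SVP in the gas phase, in electronic energy, between the reactant and the product, each at its lowest located minimum. The first single point returns a -16.7 kcal/mol reaction energy at B3LYP/def2-SVP//B3LYP-D3(BJ)/def2-SVP in the gas phase, in electronic energy, between the reactant and the product, each at its lowest located minimum. The next gives a -16.4 kcal/mol reaction energy at M06-2X/def2-TZVP//B3LYP-D3(BJ)/def2-SVP in the gas phase, in electronic energy, between the reactant and the product, each at its lowest located minimum. Then comes a -16.5 kcal/mol reaction energy at ωB97M-V/def2-TZVP//B3LYP-D3(BJ)/def2-SVP in the gas phase, in electronic energy, between the reactant and the product, each at its lowest located minimum. The last one returns a -17.2 kcal/mol reaction energy at ωB97X-D/def2-TZVP//B3LYP-D3(BJ)/def2-SVP in the gas phase, in electronic energy, between the reactant and the product, each at its lowest located minimum.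

Back to the barrier, taking each single point against the level of the optimised structures, in the same order as before. In electronic energy in the gas phase, the change from B3LYP-D3(BJ)/def2-SVP to B3LYP/def2-SVP//B3LYP-D3(BJ)/def2-SVP raises the barrier, counted from the reactant at its lowest located minimum, by 1.2 kcal/mol. For the next one, in electronic energy in the gas phase, the change from B3LYP-D3(BJ)/def2-SVP to M06-2X/def2-TZVP//B3LYP-D3(BJ)/def2-SVP raises the barrier, counted from the reactant at its lowest located minimum, by 4.5 kcal/mol. Then, in electronic energy in the gas phase, the change from B3LYP-D3(BJ)/def2-SVP to ωB97M-V/def2-TZVP//B3LYP-D3(BJ)/def2-SVP raises the barrier, counted from the reactant at its lowest located minimum, by 1.9 kcal/mol. Finally, in electronic energy in the gas phase, the change from B3LYP-D3(BJ)/def2-SVP to ωB97X-D/def2-TZVP//B3LYP-D3(BJ)/def2-SVP raises the barrier, counted from the reactant at its lowest located minimum, by 1.4 kcal/mol.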